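Two bonds have to break in `C[Si](C)(C)C[C@H:4]1[CH:1]=[CH:9][CH2:8][S:3]1(=O)=O>>C[Si](C)(C)C/[CH:4]=[CH:1]/[CH:9]=[CH2:8].O=[S:3]=O`: C4-S3 and C8-S3.

As drawn, from left to right, this step is a cheletropic loss of sulfur dioxide from a 3-sulfolene to a diene.

What is the molecule on the left? It is a single ring of five atoms, four of them carbon and one sulfur. S3 carries two oxygens by double bonds and stands between C4 and C8. From C4 the ring runs through C1 and C9 to C8, and its one carbon-carbon double bond joins C1 and C9.

What sits at the two carbons bonded to S3? C4 bears one hydrogen and a trimethylsilylmethyl group, and it is a stereocentre as drawn. C8 is a ring methylene with two hydrogens.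

What stands on the right? There are two separate molecules: sulfur dioxide, which is S3 with its two oxygens, and an open-chain diene. The carbon chain of the diene runs C4, C1, C9, C8, with C8 as a methylene end and the trimethylsilylmethyl group on C4.

Which bonds are new? C4-C1 rises to a double bond, drawn trans, and C9-C8 rises to a double bond. C1-C9 drops to a single bond. Each of these three bonds joins a pair of atoms already bonded in the ring. C4 is a stereocentre on the left only.

Only the level of the energy changes: the geometries are those of B3LYP-D3(BJ)/def2-SVP; each reaction energy is taken between the separate, relaxed molecules of the two sides; the energies are electronic, in the gas phase. At B3LYP-D3(BJ)/def2-SVP this step's reaction energy is 9.6 kcal/mol; at B3LYP-D3(BJ)/def2-TZVP it is 10.8 kcal/mol, a shift of +1.2 kcal/mol. In this class, with 493 steps counted, the median shift is +4.1 kcal/mol and eight of ten fall between +2.3 kcal/mol and +5.6 kcal/mol; among those counted, this step lies under that span. As to a further step of the class, add 4.1 kcal/mol to its reaction energy at B3LYP-D3(BJ)/def2-SVP to estimate the one at B3LYP-D3(BJ)/def2-TZVP, allowing 1.8 kcal/mol, as far as that span reaches from the median; it is the shift's spread that the margin measures: how near either level comes to the true value is another matter. Worked on this step, 9.6 kcal/mol plus 4.1 kcal/mol makes 13.7 kcal/mol; at B3LYP-D3(BJ)/def2-TZVP the calculation gives 10.8 kcal/mol; the difference, 2.9 kcal/mol, is outside the margin.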